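The forecaster reasoned that a carbamoyl carbon leaving oxygen for a neighbouring carbon, while formaldehyde departs, would have to pass through a cramped cyclic arrangement. What do the drawn structures themselves say? The reactant `C=[C:7](C#N)[CH2:3][O:8][C:6](N)=O` carries a carbamate oxygen O8 on the methylene carbon C3, and C3 is attached to the alkene carbon C7, which also bears the cyano group. In the products `[CH2:3]=[O:8]` and `C=[C:7](C#N)[C:6](N)=O` the bond C6-C7 forms, C3-C7 breaks and C6-O8 breaks. The four labelled atoms C7, C3, O8 and C6 make up the ring at the transition state.

The forecaster argued that a transfer around so small a ring would be poorly stabilised, and it reasoned that the barrier should stand above those of transfers through six centres. It thought that the cyano group and the amide nitrogen could ease the passage somewhat, and that the new carbonyl group would help as well. Even with this help the forecaster expected the climb to stay costly. On the geometry, the forecaster judged C3-C7 to be the weaker of the two breaking bonds, and it expected that bond to be the more stretched one at the saddle point. The carbamate bond C6-O8 was expected to be stretched somewhat less. Both breaking bonds should be partly cleaved and the new bond partly made, so the forecaster pictured a transition state lying between the two ends of the path.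

What has to be known first is whether the saddle point is a proper one and what moves in it. The optimised structure has a single imaginary frequency of 867i cm-1. In that motion C3-C7 makes up 37% of the stretching of the three forming and breaking bonds in the imaginary mode, and C6-O8 makes up 28% of the stretching of the three forming and breaking bonds in the imaginary mode. As for the course of the path, the path runs in one stage.

How far apart are the atoms of the carbon-carbon bond that is given up? The path starts with C3-C7 at 1.51 Å at the reactant end of the path. At the saddle point the calculation finds C3-C7 at 1.95 Å at the transition state. On this distance, the forecast of 2.15 Å for C3-C7 was 0.20 Å too long.

And the carbamate bond? Its starting value is C6-O8 at 1.36 Å at the reactant end of the path. The computed saddle point has C6-O8 at 1.93 Å at the transition state. The forecast of 1.95 Å for C6-O8 was 0.02 Å too long, which counts as a hit. The guess that C3-C7 would be the more stretched bond did not hold, since C6-O8 has lengthened more from its starting value.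

The third distance in the ring belongs to the new bond, and C6-C7 at the transition state, 2.06 Å, is longer than C3-C7, 1.95 Å.

Lengths alone do not tell how much bonding remains, and a second measure is needed. A word on definitions: the bond orders are of Wiberg's kind, in the IAO basis and the charges are IAO charges, at B3LYP-D3(BJ)/def2-SVP. By this measure C6-C7 has covered 35% of the way to its product bond order at the transition state, while C3-C7 has covered 54% of the way to its product bond order. For the carbamate bond, C6-O8 has covered 69% of the way to its product bond order. The fourth side of the ring shows a bond order of 1.38 for C3-O8. Over the ring as a whole, the three forming and breaking bonds have made 53% of their change in bond order on average. Where on the path does that place the saddle point? The blind forecast that the transition state would be central holds: this is a central transition state.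

Does charge move between the ring atoms? The oxygen begins as O8 with a charge of -0.37 e at the reactant end of the path and is found as O8 with a charge of -0.49 e at the transition state. The alkene carbon begins as C7 with a charge of -0.04 e at the reactant end of the path and is found as C7 with a charge of -0.18 e at the transition state.

What remains is the height of the climb, and that needs a convention: energies are given in electronic energy at M06-2X/def2-TZVP//B3LYP-D3(BJ)/def2-SVP in the gas phase, unless something else is named, and a barrier is counted from the minimum at the reactant end of the path. Between the two ends the calculation gives a 24.2 kcal/mol reaction energy in electronic energy between the minima at the two ends of the path at M06-2X/def2-TZVP//B3LYP-D3(BJ)/def2-SVP in the gas phase. How much does the answer depend on the functional? One alternative yields a 97.5 kcal/mol barrier in electronic energy above the minimum at the reactant end of the path at ωB97M-V/def2-TZVP//B3LYP-D3(BJ)/def2-SVP in the gas phase. The reference treatment yields a 99.0 kcal/mol barrier in electronic energy above the minimum at the reactant end of the path at M06-2X/def2-TZVP//B3LYP-D3(BJ)/def2-SVP in the gas phase. Concerning that height, the blind forecast of 60.0 kcal/mol for the barrier in electronic energy above the minimum at the reactant end of the path at M06-2X/def2-TZVP//B3LYP-D3(BJ)/def2-SVP in the gas phase was 39.0 kcal/mol too low.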